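Take the step `C/[CH:9]=[CH:2]/Cl.N#Cc1cccc([C:4](=[O:8])[O:6][OH:1])c1>>C[C@@H:9]1[C@@H:2](Cl)[O:1]1.N#Cc1cccc([C:4]([OH:8])=[O:6])c1` and name the bonds you have to make and break: C9-O1, C2-O1 and H1-O8 form, O1-H1 and O1-O6 break. The step drawn here, read from left to right, is an epoxidation of an alkene by a peracid (the Prilezhaev reaction). What are the two molecules on the left? One is a chloroalkene, `C/[CH:9]=[CH:2]/Cl`, a chain of three carbons with its double bond between C9 and C2. The other, `N#Cc1cccc([C:4](=[O:8])[O:6][OH:1])c1`, is a peracid on a benzene ring: its carbonyl carbon C4 holds a double bond to O8 and a single bond to O6, and O6 is joined to O1, which carries H1. A cyano group stands meta to C4 on that ring. What sits at the reacting carbons? C9 bears the methyl group and one hydrogen, C2 bears the chlorine and one hydrogen, and the drawing puts methyl and chlorine on opposite sides of the double bond. And on the right? You find `C[C@H:9]1[O:1][C@@H:2]1Cl`, an epoxide: C9, C2 and O1 make a three-membered ring, C9-C2 drops to a single bond, and both ring carbons are drawn as stereocentres. Beside it stands `N#Cc1cccc([C:4](=[O:6])[OH:8])c1`, the carboxylic acid on the benzene ring. Where does each atom end up? O1 passes from O6 to the two alkene carbons, and H1 passes from O1 to O8. At C4 the two oxygens swap roles: O6-C4 rises to a double bond and C4-O8 drops to a single bond. The two levels differ in how the energy is computed, not in the structures: the geometries are those of B3LYP-D3(BJ)/def2-SVP; all energies are electronic energies in the gas phase; reaction energies are differences between the separate, relaxed molecules of the two sides. The reaction energy of this step is -51.5 kcal/mol at B3LYP-D3(BJ)/def2-SVP, -48.8 kcal/mol at B3LYP-D3(BJ)/def2-TZVP; that is a shift of +2.7 kcal/mol. Within the class, over 503 counted steps, the shift has its median at +2.8 kcal/mol; +2.3 kcal/mol to +3.4 kcal/mol holds eight of ten; among those counted, this step lies inside that span. On a further step of the class, the estimate of the reaction energy at B3LYP-D3(BJ)/def2-TZVP is the value at B3LYP-D3(BJ)/def2-SVP plus 2.8 kcal/mol, give or take 0.6 kcal/mol, as far as that span reaches from the median; such a margin covers the move from one level to the other and says nothing of the error left at the second. On this step: -51.5 kcal/mol plus 2.8 kcal/mol gives -48.7 kcal/mol, where B3LYP-D3(BJ)/def2-TZVP gives -48.8 kcal/mol; the difference, 0.1 kcal/mol, is inside the margin.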